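The structures alone fix a good part of this case. The carbodiimide `C[N:1]=[C:3]=Nc1cccnc1` has its central carbon, C3, between two nitrogens, each doubly bonded to it. One of them, N1, carries a methyl group; the other carries a pyridine ring. The acid `[O:9]=[CH:6][OH:8]` has one carbon, C6, which bears a hydrogen, the doubly bonded oxygen O9 and the oxygen O8, and O8 holds the hydrogen H8. The reaction as drawn is `C[N:1]=[C:3]=Nc1cccnc1.[O:9]=[CH:6][OH:8]>>C[NH:1]/[C:3](=N/c1cccnc1)[O:9][CH:6]=[O:8]`.

The step drawn here, read from left to right, is an addition of a carboxylic acid to a carbodiimide over a ring of six, giving the O-acylisourea.

Reading the two sides against each other, H8 leaves O8 and ends on N1, and the oxygen that ends on C3 is O9. Two bonds form, N1-H8 and C3-O9, and one breaks, O8-H8. In the same step N1-C3 drops to a single bond, O9-C6 drops to a single bond, and C6-O8 rises to a double bond. What the drawing leaves open is how high the path climbs and how these changes are spaced along it.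

Two conventions apply from here on. Unless something else is named, an energy here is an electronic energy at B3LYP-D3(BJ)/def2-SVP in the gas phase and a barrier is counted from the complex of the two partners. By bond order is meant the Wiberg bond order in the IAO basis, by charge the IAO charge.

The atoms to watch in the calculation are N1, H8 and O8, along with C3 and O9: once 24% of the stretch of the path in which the bonds change lies behind, the electronic energy at B3LYP-D3(BJ)/def2-SVP in the gas phase has come to 9.4 kcal/mol above the complex of the two partners; N1-H8 measures 1.52 Å (bond order 0.23), C3-O9 measures 2.30 Å (0.08), O8-H8 measures 1.03 Å (0.63).

Where does the transition state lie? The transition state is reached at 41% of the stretch of the path in which the bonds change. The climb to it comes out as a 15.1 kcal/mol barrier above the complex of the two partners, in electronic energy at B3LYP-D3(BJ)/def2-SVP in the gas phase. Beside that figure stands a 17.5 kcal/mol barrier above the complex of the two partners, in electronic energy at ωB97M-V/def2-TZVP//B3LYP-D3(BJ)/def2-SVP in the gas phase.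

By bond order, how far have the three bonds come at that point? The three forming and breaking bonds have made 47% of their change in bond order at the transition state, on average: by that measure (under 40% early, over 60% late) it is central; where it lies on the way, in per cent of the stretch, is another measure.

Do N1-H8, O8-H8 and C3-O9 change together or one after the other? Along the path O8-H8 and N1-H8 change together, and along the path C3-O9 lags behind N1-H8.

At what point of the stretch is each of these three bonds half changed? N1-H8 is half changed at 39% of the stretch of the path in which the bonds change; O8-H8 is half changed at 39% of that stretch; C3-O9 is half changed at 62% of that stretch. The path has a single stage.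

On the computed path, the bond to look at next is C3-O9: once 75% of the stretch of the path in which the bonds change lies behind, the electronic energy at B3LYP-D3(BJ)/def2-SVP in the gas phase has come to 6.5 kcal/mol above the complex of the two partners; N1-H8 measures 1.03 Å (bond order 0.76), C3-O9 measures 1.71 Å (0.62), O8-H8 measures 1.64 Å (0.12).

The point at 75% of that stretch is not the path's end: its energy stands 13.5 kcal/mol above the minimum at the product end of the path. The calculation gives a reaction energy that comes to -7.0 kcal/mol between the minima at the two ends of the path, in electronic energy at B3LYP-D3(BJ)/def2-SVP in the gas phase.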